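`C[B:8](C)[C@@H:6]1[CH:3]=[CH:5][CH:2]=[C:9]1c1ccc(C#N)cc1`

Two bonds carry this step, B8-C9 and B8-C6. Here is the drawing on our board: `C[B:8](C)[C@@H:6]1[CH:3]=[CH:5][CH:2]=[C:9]1c1ccc(C#N)cc1>>C[B:8](C)[C@:9]1(c2ccc(C#N)cc2)[CH:6]=[CH:3][CH:5]=[CH:2]1`. Read from left to right, B8-C9 forms and B8-C6 breaks. The step drawn here, read from left to right, is a [1,5]-sigmatropic shift of a boryl group around a cyclopentadiene ring.

Let us walk round the ring. It has five carbons: C6, C3, C5, C2 and C9. On the left, C6 bears a hydrogen and the boron with its two methyl groups, and its neighbour C9 bears the aryl ring with the cyano group. On the right, C9 holds both the boron and the aryl ring, and C6 keeps one hydrogen. The ring answers to this move as drawn: C6-C3 rises to a double bond, C2-C5 rises to a double bond, C9-C2 drops to a single bond and C5-C3 drops to a single bond.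

What do we want to know? How high is the saddle point between these two structures? From where do we count that height? How far does the number move when we keep the structures and change the level of theory, and when we add a continuum of solvent? Where does the step end?

We need a convention to talk about any of this. Energies are given in electronic energy at ωB97M-V/def2-TZVP//B3LYP-D3(BJ)/def2-SVP in the gas phase, unless something else is named, and a barrier is counted from the reactant at its lowest located minimum. For this shift of the boryl group the calculation finds a 7.5 kcal/mol barrier in electronic energy above the reactant at its lowest located minimum at ωB97M-V/def2-TZVP//B3LYP-D3(BJ)/def2-SVP in the gas phase.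

That count opens with the reactant at its lowest located minimum. The minimum at the reactant end of the path is a starting point of its own, the one we reach by walking down from the saddle point on the reactant side. Counted from there, the saddle point carries a 7.4 kcal/mol barrier in electronic energy above the minimum at the reactant end of the path at ωB97M-V/def2-TZVP//B3LYP-D3(BJ)/def2-SVP in the gas phase.

Now we leave the saddle point and the minima where they are and change the level of theory alone. Keeping the structures of the saddle point and of the minima on both sides as B3LYP-D3(BJ)/def2-SVP gave them, the barrier in electronic energy above the reactant at its lowest located minimum in the gas phase is 9.8 kcal/mol at B3LYP-D3(BJ)/def2-SVP, 10.7 kcal/mol at B3LYP/6-31G(d), 7.3 kcal/mol at M06-2X/6-311+G(d,p), 7.0 kcal/mol at PBE0-D3(BJ)/def2-SVP and 7.5 kcal/mol at ωB97M-V/def2-TZVP. Each of these numbers can be read against the level that made the geometries. We begin the comparison here: in electronic energy in the gas phase, the change from B3LYP-D3(BJ)/def2-SVP to B3LYP/6-31G(d)//B3LYP-D3(BJ)/def2-SVP moves the barrier, counted from the reactant at its lowest located minimum, by 0.9 kcal/mol, which counts as about the same. Next on the board, in electronic energy in the gas phase, the change from B3LYP-D3(BJ)/def2-SVP to M06-2X/6-311+G(d,p)//B3LYP-D3(BJ)/def2-SVP lowers the barrier, counted from the reactant at its lowest located minimum, by 2.5 kcal/mol. On the same footing, in electronic energy in the gas phase, the change from B3LYP-D3(BJ)/def2-SVP to PBE0-D3(BJ)/def2-SVP//B3LYP-D3(BJ)/def2-SVP lowers the barrier, counted from the reactant at its lowest located minimum, by 2.8 kcal/mol.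

Two solvents, each in two continuum models, go on the board last. Going from the gas phase to a conductor-like polarizable continuum model of toluene at B3LYP-D3(BJ)/def2-SVP, in electronic energy, moves the barrier, counted from the reactant at its lowest located minimum, by 0.1 kcal/mol, which counts as about the same, and going from the gas phase to the SMD (solvation model based on density) continuum model of toluene at B3LYP-D3(BJ)/def2-SVP, in electronic energy, moves the barrier, counted from the reactant at its lowest located minimum, by 0.3 kcal/mol, which counts as about the same. Going from the gas phase to a conductor-like polarizable continuum model of acetonitrile at B3LYP-D3(BJ)/def2-SVP, in electronic energy, moves the barrier, counted from the reactant at its lowest located minimum, by 0.2 kcal/mol, which counts as about the same, and going from the gas phase to the SMD (solvation model based on density) continuum model of acetonitrile at B3LYP-D3(BJ)/def2-SVP, in electronic energy, moves the barrier, counted from the reactant at its lowest located minimum, by 0.5 kcal/mol, which counts as about the same.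

Where does the step lead? We note a reaction energy in electronic energy between the minima at the two ends of the path at B3LYP-D3(BJ)/def2-SVP in the gas phase that comes to 8.1 kcal/mol. We also note a reaction energy in electronic energy between the minima at the two ends of the path at ωB97M-V/def2-TZVP//B3LYP-D3(BJ)/def2-SVP in the gas phase that comes to 5.7 kcal/mol.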